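`C/[CH:2]=[CH:6]\[CH2:1][O:7][CH:5]=[CH2:8]`

The ring of atoms in which the bonds change runs C2, C6, C1, O7, C5, C8, six atoms in all, in `C/[CH:2]=[CH:6]\[CH2:1][O:7][CH:5]=[CH2:8]>>C[C@@H:2]([CH2:8][CH:5]=[O:7])[CH:6]=[CH2:1]`. The starting material is an allyl vinyl ether. O7 holds a vinyl group through C5, with C8 as its methylene end, and an allyl chain through C1, a methylene carbon. C1 is joined to C6, and C6 is double-bonded to C2. C2 carries a methyl group and one hydrogen, and that methyl group stands cis to C1 across the double bond. In the one step drawn, C8-C2 forms and O7-C1 breaks. C5-O7 rises to a double bond, C1-C6 rises to a double bond, C8-C5 drops to a single bond and C6-C2 drops to a single bond. What is new in the product is an aldehyde at C5, a terminal vinyl group made of C6 and C1, and at C2 a stereocentre holding the methyl group, one hydrogen, C8 and C6.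

This reaction's class has a card (a summary in numbers, counted over reactions of one class), which rests on 52 reactions of our own computing; each is, as drawn, a Claisen-type [3,3]-sigmatropic rearrangement of an allyl vinyl or allyl aryl ether, sulfide or amine; all of them start from 3-methylbut-2-enyl vinyl ether or a 6-substituted allyl vinyl ether; the card takes, of each reaction, the path that passes through a boat-shaped saddle point. At ωB97M-V/def2-TZVP//B3LYP-D3(BJ)/def2-SVP in the gas phase, all energies are electronic; a barrier counts from the minimum at the reactant end of the path. With 39.6 kcal/mol as their median, eight of ten of the card's barriers fall between 37.3 kcal/mol and 41.1 kcal/mol. Estimating each member by the median of all the others gives a mean absolute error of 1.4 kcal/mol, and 79% of the members come out within two kcal/mol. The card's estimate for this reaction, made without it, comes to 39.8 kcal/mol. Computed for this reaction itself, the barrier is 38.6 kcal/mol. Held against the range that eight in ten of the card's barriers fill, this barrier lies inside it. The estimate came out 1.2 kcal/mol too high, a miss about as large as the card's mean error of 1.4 kcal/mol. At the saddle point, C8-C2 spans 2.44 Å to 2.52 Å over the card's middle eight tenths, is estimated at 2.49 Å and calculated at 2.48 Å; O7-C1 spans 1.97 Å to 2.10 Å over the card's middle eight tenths, is estimated at 2.03 Å and calculated at 2.02 Å.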